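In the nitrile oxide `C=C[C:2]#[N+:4][O-:3]` the carbon C2 bears a vinyl group on one side and is triply bonded to N4 on the other; N4 carries the formal positive charge and O3, at the end of the chain, the formal negative one. In the alkene `[CH2:8]=[CH:6]COC` the two reacting carbons differ in what they carry. C8 is an unsubstituted methylene end, while C6 holds the methoxymethyl group. The product `C=C[C:2]1=[N:4][O:3][C@H:6](COC)[CH2:8]1` is drawn as a five-membered ring that contains C2, N4, O3, C6 and C8, with the vinyl group still on C2 and the methoxymethyl group on C6, next to the ring oxygen.

Reading reactants against product gives the bond changes. C2-C8 forms and O3-C6 forms. C2-N4 drops to a double bond, and C8-C6 drops to a single bond. At the saddle point the reacting atoms form a ring of five atoms. The whole step, with its labels, is `C=C[C:2]#[N+:4][O-:3].COC[CH:6]=[CH2:8]>>C=C[C:2]1=[N:4][O:3][C@H:6](COC)[CH2:8]1`.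

The saddle point and the minima on both sides of it were optimised at B3LYP-D3(BJ)/def2-SVP in the gas phase; each further level enters as a single point on these geometries. Two questions are then open. How high is the barrier of this step? And how far does the number depend on the level at which it is evaluated? One convention comes before any energy: barriers are counted from the separated molecules; unless something else is named they are given in electronic energy, in the gas phase, at B3LYP-D3(BJ)/def2-SVP.

The shifts are taken before the barriers themselves, beginning with the level that keeps the name of the geometry's own method and exchanges the basis set. Set against B3LYP-D3(BJ)/def2-SVP, B3LYP-D3(BJ)/6-31G(d)//B3LYP-D3(BJ)/def2-SVP lowers the barrier, counted from the separated molecules, by 1.7 kcal/mol, both in electronic energy in the gas phase. Next comes the level that shares this second basis set. Set against B3LYP-D3(BJ)/def2-SVP, M06-2X/6-31G(d)//B3LYP-D3(BJ)/def2-SVP raises the barrier, counted from the separated molecules, by 3.6 kcal/mol, both in electronic energy in the gas phase. The remaining level differs from the geometry's own in both parts of its name. Set against B3LYP-D3(BJ)/def2-SVP, PBE0-D3(BJ)/def2-TZVP//B3LYP-D3(BJ)/def2-SVP raises the barrier, counted from the separated molecules, by 2.7 kcal/mol, both in electronic energy in the gas phase.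

What these shifts show concerns this one saddle point and these four levels; which of them stands closest to the true barrier is left open by the calculations. For the absolute values, in the same order of levels, on the geometries optimised at B3LYP-D3(BJ)/def2-SVP, the saddle point's and those of the minima on both sides, the barrier in electronic energy above the separated molecules in the gas phase comes to 7.8 kcal/mol at B3LYP-D3(BJ)/def2-SVP, 6.1 kcal/mol at B3LYP-D3(BJ)/6-31G(d), 11.4 kcal/mol at M06-2X/6-31G(d) and 10.5 kcal/mol at PBE0-D3(BJ)/def2-TZVP.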